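`O=[N+]([O-])c1cccc(/[CH:8]=[CH:2]\[CH2:3][SiH3:6])c1`

Notes for later. Si6-C8 has to form and Si6-C3 has to break, in `O=[N+]([O-])c1cccc(/[CH:8]=[CH:2]\[CH2:3][SiH3:6])c1>>O=[N+]([O-])c1cccc([C@@H:8]([CH:2]=[CH2:3])[SiH3:6])c1`. The step drawn here, read from left to right, is a 1,3-silyl shift of an allylsilane. Reading the drawing: Si6 carries three hydrogens and sits on the methylene carbon C3; C3 is joined to C2, C2 is double-bonded to C8, and C8 carries the benzene ring, with the nitro group meta to it. In the same step C2-C8 drops to a single bond and C3-C2 rises to a double bond, so the silyl group ends up on C8, beside the ring, and C3 becomes the terminal carbon of a vinyl group.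

Open questions: does the path pass through an intermediate? Does Si6 let go of C3 and take hold of C8 in step, or does one bond change ahead of the other? And how high is the climb?

The path runs in one stage. The silicon starts out with Si6-C3 measuring 1.91 Å at the reactant end of the path and finishes with Si6-C8 measuring 1.92 Å at the product end of the path. The saddle point has Si6-C8 at 2.40 Å and Si6-C3 at 2.43 Å at the transition state. By bond order is meant the Wiberg bond order in the IAO basis, by charge the IAO charge, at B3LYP-D3(BJ)/def2-SVP. In those terms the saddle point has a bond order of 0.21 for Si6-C8 at the transition state and a bond order of 0.21 for Si6-C3.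

How far has each bond travelled from its starting value? Si6-C3 has covered 77% of the way to its product bond order, and Si6-C8 has covered 22% of the way to its product bond order. Along the path Si6-C3 changes before Si6-C8. On average the two forming and breaking bonds stand at 50% of their change in bond order at the transition state, and the saddle point is central.

What happens to the charge on the silicon in transit? Si6 has 0.63 e on Si6 at the reactant end of the path against 0.74 e on Si6 at the transition state.

Now the height of the climb. Barriers are counted from the minimum at the reactant end of the path; unless something else is named they are given in free energy (low modes after Grimme, 1 M), in the gas phase, at ωB97M-V/def2-TZVP//B3LYP-D3(BJ)/def2-SVP. The calculation arrives at a barrier in free energy (low modes after Grimme, 1 M) above the minimum at the reactant end of the path at ωB97M-V/def2-TZVP//B3LYP-D3(BJ)/def2-SVP in the gas phase that comes to 47.6 kcal/mol. For where the step ends, it has a reaction energy of 3.5 kcal/mol in free energy (low modes after Grimme, 1 M) between the minima at the two ends of the path at ωB97M-V/def2-TZVP//B3LYP-D3(BJ)/def2-SVP in the gas phase.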